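In `CC(=O)C[C@:1]1([Cl:9])[N:5]=[N:6]1>>CC(=O)C[C:1][Cl:9].[N:5]#[N:6]` we have two bonds to break, C1-N5 and C1-N6, and no bond to make between atoms that stand apart. N5-N6 is drawn double in the reactant and triple in `N#N`, and Cl9 stays on C1. The reactant as drawn holds a ring of three atoms. That is the acetyl member. Beside it we put `COC(=O)OC[C:1]1([Cl:9])[N:5]=[N:6]1`, the methoxycarbonyloxy member, with the same ring, the same chlorine on C1 and the same methylene carbon attached to C1. The one change hangs on that methylene carbon: in the acetyl member a carbonyl carbon is bonded to it, in the methoxycarbonyloxy member an oxygen. Neither that carbonyl carbon nor that oxygen touches a reacting atom directly; the methylene carbon stands between them and C1.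

What does this change do to the barrier? How long is each breaking bond at the saddle point of each member? Does any charge move on the ring atoms?

We fix our terms for the energies: energies are given in electronic energy at ωB97M-V/def2-TZVP//B3LYP-D3(BJ)/def2-SVP in the gas phase, unless something else is named, and a barrier is counted from the reactant at its lowest located minimum. Across the pair, going from the methoxycarbonyloxy member to the acetyl member raises the barrier in electronic energy above the reactant at its lowest located minimum at ωB97M-V/def2-TZVP//B3LYP-D3(BJ)/def2-SVP in the gas phase by 3.6 kcal/mol, from 32.0 kcal/mol to 35.6 kcal/mol.

Now we turn to the two saddle points, and for these we add that by bond order is meant the Wiberg bond order in the IAO basis, by charge the IAO charge, at B3LYP-D3(BJ)/def2-SVP. Where does each sit along the path? The transition state is central in both members.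

We begin with C1-N6 in the two structures. C1-N6 at the transition state of the methoxycarbonyloxy member, 1.76 Å, is shorter than that bond at the transition state of the acetyl member, 2.07 Å. Then comes C1-N5, the other ring bond to C1. C1-N5 at the transition state of the methoxycarbonyloxy member, 2.05 Å, is longer than that bond at the transition state of the acetyl member, 1.77 Å. How do the two bonds stand against each other within one structure? Inside the acetyl member, C1-N5 at the transition state of the acetyl member, 1.77 Å, is shorter than C1-N6, 2.07 Å, and inside the methoxycarbonyloxy member, C1-N5 at the transition state of the methoxycarbonyloxy member, 2.05 Å, is longer than C1-N6, 1.76 Å.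

What sits on the ring atoms as charge? We look at the carbon, where the charge on C1 at the transition state of the methoxycarbonyloxy member, -0.07 e, and that at the transition state of the acetyl member, -0.07 e, are about the same. Among the nitrogens, the charge on N5 at the transition state of the acetyl member, 0.01 e, is more positive than that at the transition state of the methoxycarbonyloxy member, -0.04 e, and the charge on N6 at the transition state of the methoxycarbonyloxy member, 0.02 e, is more positive than that at the transition state of the acetyl member, -0.06 e.

Where does each step end? Nitrogen leaves in both, and what stays behind is `CC(=O)C[C]Cl` in the acetyl member and `COC(=O)OC[C]Cl` in the methoxycarbonyloxy member. For the whole step, the reaction energy in electronic energy between the separate, relaxed molecules of the two sides at ωB97M-V/def2-TZVP//B3LYP-D3(BJ)/def2-SVP in the gas phase for the acetyl member, 7.5 kcal/mol, is higher than that for the methoxycarbonyloxy member, 5.4 kcal/mol.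

We return to the two barriers, where the barrier in electronic energy above the reactant at its lowest located minimum at B3LYP-D3(BJ)/def2-SVP in the gas phase for the methoxycarbonyloxy member, 32.0 kcal/mol, is lower than that for the acetyl member, 35.6 kcal/mol.

And the distance C1-N6 at the transition state, does it go along with the barrier in this pair?

In this pair the lower barrier in electronic energy above the reactant at its lowest located minimum at ωB97M-V/def2-TZVP//B3LYP-D3(BJ)/def2-SVP in the gas phase goes with the shorter C1-N6 distance at the transition state.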